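In the starting structure `C[c:8]1o[c:4](N)[cH:9][c:1]1N` a five-membered ring holds one oxygen, and the two carbons joined to that oxygen are C8 and C4. C8 bears a methyl group and C4 an amino group. C1, next to C8, carries a second amino group, and C9, between C1 and C4, carries only a hydrogen. All four labelled atoms belong to the ring, and each of the substituents named sits directly on a reacting atom.

The change, written out as `C[c:8]1o[c:4](N)[cH:9][c:1]1N>>C[C:8]12O[C:4]1(N)[CH:9]=[C:1]2N`, is a closure across the ring. The bond C4-C8 forms, and with the oxygen that already bridges these two carbons it completes a three-membered ring fused to a four-membered one. As drawn, the product keeps one double bond in the four-membered ring, between C1 and C9. The two paths computed are one and the same reaction, with the product written in two ways. Path 2 ends at `C[C:8]12O[C:4]1(N)[CH:9]=[C:1]2N`, which carries no stereodescriptors. Path 1 ends at `C[C@:8]12O[C@@:4]1(N)[CH:9]=[C:1]2N`, in which C8 and C4 are each given a configuration. The list of changing bonds is identical for the two. The reaction gives both enantiomers, and any gap between the numbers of the two paths comes only from the shapes of the structures computed, not from the hand or stereo marks drawn.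

The forecaster reasoned that the two fusion carbons of such a bicycle could only be joined in the cis manner. It reasoned that a single relative configuration would therefore be available, so that the descriptors of path 1 would only pick one mirror-image form of what path 2 leaves open. Mirror images should have identical electronic energies, and the same should apply to their transition states. The forecaster thought that the methyl and amino groups would end in mirror-related positions whichever way the ring closes, so that no diastereomeric alternative could appear. Any remaining gap was expected to come only from incidental differences in amino rotamers or in the starting conformer.

For the energies that follow, the level is ωB97M-V/def2-TZVP//B3LYP-D3(BJ)/def2-SVP in the gas phase and the energies are given in electronic energy, unless something else is named; a barrier is counted from the minimum at the reactant end of the path. On the comparison of the two barriers, the blind forecast that the two barriers would come out about the same holds: the barrier in electronic energy above the minimum at the reactant end of the path at ωB97M-V/def2-TZVP//B3LYP-D3(BJ)/def2-SVP in the gas phase on path 1, 75.6 kcal/mol, and that on path 2, 75.6 kcal/mol, are about the same. The difference is given separately: the barrier in electronic energy above the minimum at the reactant end of the path at ωB97M-V/def2-TZVP//B3LYP-D3(BJ)/def2-SVP in the gas phase of path 2 and that of path 1 lie 0.0 kcal/mol apart, which counts as about the same. At the level of the geometries themselves, path 2 has a barrier on path 2 of 77.0 kcal/mol in electronic energy above the minimum at the reactant end of the path at B3LYP-D3(BJ)/def2-SVP in the gas phase, and path 1 has a barrier on path 1 of 77.0 kcal/mol in electronic energy above the minimum at the reactant end of the path at B3LYP-D3(BJ)/def2-SVP in the gas phase. For the product side, the reaction energy in electronic energy between the minima at the two ends of the path at ωB97M-V/def2-TZVP//B3LYP-D3(BJ)/def2-SVP in the gas phase on path 1, 56.0 kcal/mol, and that on path 2, 56.0 kcal/mol, are about the same.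

What remains is the character of the two saddle points. In what follows, the charges are IAO charges and the bond orders are of Wiberg's kind, in the IAO basis, at B3LYP-D3(BJ)/def2-SVP. On position along the path, the transition state is early in both paths. In the electronic descriptors of the closing bond and its two carbons, the two paths are about the same in the share of its change in bond order that C4-C8 has made, the charge on C4 and the charge on C8, all at the transition state. As to a ranking, path 1 and path 2 are the same reaction, so there is no winner to name.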